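I start from the drawing: `C[C:7](=[CH2:1])[CH2:5][B-:6](F)(F)[N+:8](C)=[CH2:3]>>C[C:7]([CH2:1][CH2:3][N:8](C)[B:6](F)F)=[CH2:5]`. On the left, B6 carries two fluorines, C5 and N8, and it bears the formal negative charge. N8 bears the formal positive charge, a methyl group and a double bond to C3, a methylene end. C5 is a methylene group next to C7, and C7 carries a methyl group and a double bond to C1, another methylene end.

The step drawn here, read from left to right, is a transfer of the allyl group from boron to the imine carbon within the adduct of an allylborane with an imine, over a ring of six, giving an aminoborane.

The drawing asks for one new bond, C1-C3, and one lost bond, C5-B6. C1-C7 drops to a single bond, C7-C5 rises to a double bond, and N8-C3 drops to a single bond. Walk round C1, C7, C5, B6, N8 and C3, then back to C1 through the new bond, and that makes a ring of six atoms.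

To follow these bonds along the path, by bond order is meant the Wiberg bond order in the IAO basis, by charge the IAO charge, at B3LYP-D3(BJ)/def2-SVP. Is there an intermediate on the way? Which has moved on at the saddle point, C1-C3 or C5-B6? Which way does charge go between the two carbons of the new bond? How high is the climb?

On the question of an intermediate, the path has a single stage, with a single imaginary frequency of 316i cm-1 at the saddle point. At the transition state the six atoms lie roughly as in the chair form of cyclohexane, not as in its boat form. The optimised structure has lengths of 2.10 Å for C1-C3 and 1.77 Å for C5-B6 at the transition state. For scale, the same path has a C5-B6 distance of 1.64 Å at the reactant end of the path and a C1-C3 distance of 1.55 Å at the product end of the path.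

C1-C3 has covered 41% of the way to its product bond order at the transition state, and C5-B6 has covered 24% of the way to its product bond order. Along the path C5-B6 lags behind C1-C3. Of the stretching of the two forming and breaking bonds in the imaginary mode, C1-C3 makes up 87%. On the position of the saddle point, the transition state is early, and the two forming and breaking bonds have made 33% of their change in bond order on average at the transition state.

Now the charges on the two carbons. C1 has a charge of -0.35 e on C1 at the reactant end of the path and a charge of -0.32 e on C1 at the transition state. C3 has a charge of -0.05 e on C3 at the reactant end of the path and a charge of -0.09 e on C3 at the transition state.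

Now the energies: unless the sentence names something else, read every energy as electronic energy with zero-point energy at PBE0-D3(BJ)/def2-TZVP on geometries from B3LYP-D3(BJ)/def2-SVP in the gas phase and every barrier as measured from the reactant at its lowest located minimum. The climb comes out as a 3.0 kcal/mol barrier at PBE0-D3(BJ)/def2-TZVP//B3LYP-D3(BJ)/def2-SVP in the gas phase, in electronic energy with zero-point energy, above the reactant at its lowest located minimum. Where does the step end? For the product `C=C(C)CCN(C)B(F)F`, the calculation has a reaction energy of -23.3 kcal/mol at PBE0-D3(BJ)/def2-TZVP//B3LYP-D3(BJ)/def2-SVP in the gas phase, in electronic energy with zero-point energy, between the reactant and the product, each at its lowest located minimum.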